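What can a reader of structures see before any calculation, and what stays hidden? A drawing gives atoms, formal charges and the bonds that must change. It gives no energy and no distance. The step as drawn is `CO[C:7](=O)[CH-:6]S(C)(=O)=O.C=C(Br)[CH:4]=[O:3]>>C=C(Br)[C@H:4]([C@H:6](S(C)(=O)=O)[C:7](=O)OC)[O-:3]`

The step drawn here, read from left to right, is a 1,2-addition of a nucleophile to the carbonyl group of an unsaturated carbonyl compound.

Partner A is `CO[C:7](=O)[CH-:6]S(C)(=O)=O`, which bears C6 and C7, and partner B is `C=C(Br)[CH:4]=[O:3]`, which bears O3 and C4. In partner A, C6 bears the formal negative charge and stands between the ester carbon C7 and the sulfur of the methylsulfonyl group. In partner B, C4 is the aldehyde carbon: it is double-bonded to O3 and joined to the carbon that bears the bromine. One bond forms, C6-C4, and C4-O3 drops to a single bond, with the formal negative charge on O3 in the product.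

What has to be known? Three things: how high the barrier stands, how long C6-C4 is at the transition state, and what kind of transition state this is. A forecaster working from the structures alone took up all three. The forecaster reasoned that the ester group and the methylsulfonyl group would spread the charge of the carbanion and leave it not very reactive. The forecaster thought that the bromine and the vinyl group would draw electron density from the carbonyl group and make C4 quite electrophilic. The forecaster inferred a barrier from that pairing of a stabilized nucleophile with an activated aldehyde. The forecaster expected the new bond to be still fairly long at the transition state. It reasoned that a bond formed between an anion and an aldehyde should not give a very late transition state. It also reasoned that the carbanion would have to give up some delocalization, and it concluded that the transition state would be central.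

Is there a saddle point between the two ends of the step? The calculation locates one with a single imaginary frequency of 328i cm-1.

How long is the new bond there? Two distances frame the question: a C6-C4 distance of 1.62 Å at the product end of the path and a C6-C4 distance of 2.00 Å at the transition state. The forecast of 2.15 Å for C6-C4 was 0.15 Å too long, which counts as a hit.

What does it cost to reach that geometry? Unless something else is named, an energy here is an electronic energy at ωB97M-V/def2-TZVP on geometries from B3LYP-D3(BJ)/ma-def2-SVP (with p functions on hydrogen) in a conductor-like polarizable continuum model of dimethyl sulfoxide and a barrier is counted from the complex of the two partners; the geometries were optimised in that medium too. The cost of deformation comes in two shares, one for each partner, and the electronic distortion energy of partner A at B3LYP-D3(BJ)/ma-def2-SVP (with p functions on hydrogen) in a conductor-like polarizable continuum model of dimethyl sulfoxide, 6.1 kcal/mol, is smaller than that of partner B, 17.5 kcal/mol. Against this stands an electronic interaction energy of -24.4 kcal/mol between the two distorted partners at the transition state at B3LYP-D3(BJ)/ma-def2-SVP (with p functions on hydrogen) in a conductor-like polarizable continuum model of dimethyl sulfoxide. Over the whole step, the path arrives at a reaction energy of -1.6 kcal/mol at ωB97M-V/def2-TZVP//B3LYP-D3(BJ)/ma-def2-SVP (with p functions on hydrogen) in a conductor-like polarizable continuum model of dimethyl sulfoxide, in electronic energy, between the minima at the two ends of the path.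

And the height of the climb itself? The calculation settles on a barrier of 4.7 kcal/mol at ωB97M-V/def2-TZVP//B3LYP-D3(BJ)/ma-def2-SVP (with p functions on hydrogen) in a conductor-like polarizable continuum model of dimethyl sulfoxide, in electronic energy, above the complex of the two partners. The blind forecast of 11.0 kcal/mol for the barrier in electronic energy above the complex of the two partners at ωB97M-V/def2-TZVP//B3LYP-D3(BJ)/ma-def2-SVP (with p functions on hydrogen) in a conductor-like polarizable continuum model of dimethyl sulfoxide was 6.3 kcal/mol too high.

Which orbitals face each other across the new bond? The two that matter here are the HOMO of partner A at -5.7 eV at B3LYP-D3(BJ)/ma-def2-SVP (with p functions on hydrogen) and the LUMO of partner B at -2.7 eV at B3LYP-D3(BJ)/ma-def2-SVP (with p functions on hydrogen). For the two possible pairings, the gap from the HOMO of partner B to the LUMO of partner A at B3LYP-D3(BJ)/ma-def2-SVP (with p functions on hydrogen), 7.8 eV, is larger than the gap from the HOMO of partner A to the LUMO of partner B at B3LYP-D3(BJ)/ma-def2-SVP (with p functions on hydrogen), 3.0 eV.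

Which way does charge move? The bond orders are of Wiberg's kind, in the IAO basis and the charges are IAO charges, at B3LYP-D3(BJ)/ma-def2-SVP (with p functions on hydrogen). At the saddle point, partner A has given up 0.51 e of charge at the transition state, and partner B has taken up 0.51 e of charge at the transition state. At the attacking atom, the path starts with a charge of -0.69 e on C6 at the reactant end of the path and arrives at a charge of -0.52 e on C6 at the transition state. At the other end of the new bond stand a charge of 0.26 e on C4 at the reactant end of the path and a charge of 0.19 e on C4 at the transition state.

What remains is the question of how far the bonds have come. The optimised saddle point has a C6-C4 bond order of 0.50, a C4-O3 bond order of 1.44 and a C7-C6 bond order of 1.08. Measured along the whole path, C6-C4 has made 56% of its change in bond order. The blind forecast that the transition state would be central holds: the transition state is central.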